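`c1ccc2n(C([C:1](=[CH2:2])C)=O)c(n(c2c1)C(=C)C)=O.F[C:7](F)F`

A: The bonds to name are C2-C7 and C2-C1, in this drawing: `c1ccc2n(C([C:1](=[CH2:2])C)=O)c(n(c2c1)C(=C)C)=O.F[C:7](F)F>>n1(c(n(C(=O)[C:1](C)[CH2:2][C:7](F)(F)F)c2ccccc21)=O)C(=C)C`.
B: What happens to each?
A: C2-C7 forms, joining the methylene carbon C2 to C7, the carbon of the trifluoromethyl radical. C2-C1 drops to a single bond.
B: What sits on those atoms?
A: C2 carries two hydrogens. C1 carries a methyl group and a carbonyl group, and that carbonyl carbon is bonded to a ring nitrogen. C7 carries three fluorines.
B: And the rest of the substrate?
A: That nitrogen belongs to a five-membered ring fused to a benzene ring. A second carbonyl group stands between the two ring nitrogens, and the other nitrogen bears a second alkene, which the product keeps as drawn.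
A: The drawing shows an addition of a carbon radical at the unsubstituted end of an alkene that bears a carbonyl group.
B: What is the length of C2-C1 on the reactant side?
A: The computation finds C2-C1 measuring 1.33 Å at the path's start.
B: How far apart are C2 and C7 in the transition structure, and what has become of C2-C1 there?
A: The saddle point shows a C2-C7 length of 2.51 Å at the saddle point, with a C2-C1 separation of 1.34 Å at the saddle.
B: And on the product side?
A: The optimised product has a C2-C7 distance of 1.52 Å in the path's last minimum, with C2-C1 of length 1.49 Å at the path's end.
B: How large is the barrier, and where does the step finish energetically?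
A: For the energies, barriers count from the complex of the two partners, in gas-phase free energy (Grimme's treatment of low modes, 1 atm and 298 K). OrbMol v2 (a neural network potential) supplied both energies and geometries. This step has a barrier of 2.4 kcal/mol. A single conformer and arrangement of the partners was followed, and a lower one is not ruled out.
B: And the balance of the step?
A: It comes with a reaction energy of -40.5 kcal/mol, between the minima at either end. The potential stands in for ωB97M-V in def2-TZVPD.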